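The ring of reacting atoms at the saddle point of `C=[C:5]([O:8]O)[C:4](=C)[C:1](C)=O>>C[C:1](=O)[O:8]O.C=[C:5]=[C:4]=C` has four members: C1, C4, C5 and O8. In the reactant, C1 is the carbonyl carbon of the acetyl group and is bonded to C4, which also carries a methylene group. C5 is the neighbour of C4; it carries a second methylene group and, through O8, the hydroperoxy group. In the first product, O8 stands on C1, the methyl group and the carbonyl oxygen are still in place on C1, and the oxygen-oxygen bond is whole on both sides of the reaction. The second product is a chain of four carbons joined by three consecutive double bonds, with C4 and C5 as its two inner atoms. Reading the two sides against each other, one bond forms and two break. C1-O8 forms. C1-C4 breaks, and C5-O8 breaks. C5-C4 rises to a double bond.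

How high does the saddle point stand above the reactant end of the path? What energy separates the two ends? And how far do these numbers differ from one level to another? The saddle point and the minima on both sides were optimised at B3LYP-D3(BJ)/def2-SVP in the gas phase, and every other level is a single point on those structures. Barriers are counted from the minimum at the reactant end of the path; unless something else is named they are given in electronic energy, in the gas phase, at B3LYP-D3(BJ)/def2-SVP. For this step the calculation gives a barrier in electronic energy above the minimum at the reactant end of the path at B3LYP-D3(BJ)/def2-SVP in the gas phase that comes to 76.1 kcal/mol. The step also carries a 24.7 kcal/mol reaction energy in electronic energy between the minima at the two ends of the path at B3LYP-D3(BJ)/def2-SVP in the gas phase.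

The first single point is B3LYP/def2-SVP. It returns a barrier in electronic energy above the minimum at the reactant end of the path at B3LYP/def2-SVP//B3LYP-D3(BJ)/def2-SVP in the gas phase that comes to 76.0 kcal/mol. For the two ends it has a 22.8 kcal/mol reaction energy in electronic energy between the minima at the two ends of the path at B3LYP/def2-SVP//B3LYP-D3(BJ)/def2-SVP in the gas phase. In electronic energy in the gas phase, the change from B3LYP-D3(BJ)/def2-SVP to B3LYP/def2-SVP//B3LYP-D3(BJ)/def2-SVP moves the barrier, counted from the minimum at the reactant end of the path, by 0.1 kcal/mol, which counts as about the same.

The second single point is M06-2X/def2-TZVP. It returns a barrier in electronic energy above the minimum at the reactant end of the path at M06-2X/def2-TZVP//B3LYP-D3(BJ)/def2-SVP in the gas phase that comes to 79.9 kcal/mol. For the two ends it has a 22.8 kcal/mol reaction energy in electronic energy between the minima at the two ends of the path at M06-2X/def2-TZVP//B3LYP-D3(BJ)/def2-SVP in the gas phase. In electronic energy in the gas phase, the change from B3LYP-D3(BJ)/def2-SVP to M06-2X/def2-TZVP//B3LYP-D3(BJ)/def2-SVP raises the barrier, counted from the minimum at the reactant end of the path, by 3.9 kcal/mol.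

The third single point is ωB97M-V/def2-TZVP. It returns a barrier in electronic energy above the minimum at the reactant end of the path at ωB97M-V/def2-TZVP//B3LYP-D3(BJ)/def2-SVP in the gas phase that comes to 78.7 kcal/mol. For the two ends it has a 24.7 kcal/mol reaction energy in electronic energy between the minima at the two ends of the path at ωB97M-V/def2-TZVP//B3LYP-D3(BJ)/def2-SVP in the gas phase. In electronic energy in the gas phase, the change from B3LYP-D3(BJ)/def2-SVP to ωB97M-V/def2-TZVP//B3LYP-D3(BJ)/def2-SVP raises the barrier, counted from the minimum at the reactant end of the path, by 2.6 kcal/mol.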